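What does the ring of `CC(=O)c1ccc([C:5]2=[CH:1][CH2:7][S:3](=O)(=O)[CH2:6]2)cc1` do in this step, and how high is the barrier from one setting of the calculation to the next?

Let's begin with the drawing, and with what sits on each ring atom. Five atoms make up the ring: S3, C6, C5, C1 and C7, in that order around it. S3 carries two oxygens, each drawn with a double bond, and its two ring neighbours are the methylene carbons C6 and C7. C5 and C1 share the one carbon-carbon double bond of the ring. C1 bears a single hydrogen and no substituent. C5 bears a benzene ring, and that benzene ring carries an acetyl group para to the attachment. The aryl group therefore stands directly on one end of the double bond. The two methylene groups differ as well: C6 is bonded to the substituted carbon C5, and C7 to the unsubstituted carbon C1.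

The reaction as drawn is `CC(=O)c1ccc([C:5]2=[CH:1][CH2:7][S:3](=O)(=O)[CH2:6]2)cc1>>CC(=O)c1ccc([C:5]([CH:1]=[CH2:7])=[CH2:6])cc1.O=[S:3]=O`.

Reading across the arrow, sulfur leaves with both of its oxygens as sulfur dioxide, and the four ring carbons remain as an open chain. C7-S3 and C6-S3 break, so two bonds break and none forms. Sulfur goes from four bonded neighbours to two, the oxygens. Within the carbon chain, C1-C5 drops to a single bond, while C7-C1 and C5-C6 each rise to a double bond. The product is a diene with methylene ends at C6 and C7, and the aryl group stays on C5, an inner carbon of the chain. No hydrogen moves, and the acetyl group and the benzene ring come through as drawn.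

Energies are electronic, at B3LYP-D3(BJ)/def2-SVP; the barrier is counted from the minimum at the reactant end of the path; each number in a solvent rests on single points at the gas-phase geometries and is set against the gas phase; 0.5 kcal/mol or less counts as about the same.

The calculation puts this step at a barrier of 20.1 kcal/mol in the gas phase.

Acetonitrile raises the barrier by 1.9 kcal/mol in the conductor-like model and raises it by 2.1 kcal/mol in SMD.

Toluene raises the barrier by 1.1 kcal/mol in the conductor-like model and raises it by 1.1 kcal/mol in SMD.

Of the two solvents in the conductor-like model, acetonitrile gives the higher barrier, by 0.8 kcal/mol.

The charges are IAO charges.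

The labelled atoms are S3 and the carbons C6, C5, C1 and C7: C7-S3 and C6-S3 break, C1-C5 drops to a single bond, and C7-C1 and C5-C6 each rise to a double bond.

At the transition state the labelled atoms bear 0.63 e less charge, signs aside, than at the reactant end of the path.

In every 100 steps computed alike whose labelled atoms bear over 0.10 e less charge, signs aside, at the transition state, acetonitrile in the conductor-like model lowers the barrier in 31, raises it in 33 and leaves it about the same in 36: this step belongs to the 33 with the higher barrier; in SMD acetonitrile raises this step's barrier. B3LYP-D3(BJ)/def2-SVP puts this step's gas-phase barrier too low: on the same geometries ωB97M-V/def2-TZVP gives 33.6 kcal/mol.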